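Exam question: how high is the barrier of the step `CC/[N:1]=[C:3](\C)[O:7][C:4](=O)c1ccccc1>>CC[N:1]([C:3](C)=[O:7])[C:4](=O)c1ccccc1`, and what does its transition state look like?

The forecaster thought that the benzoyl carbon C4 would have to leave O7 and land on N1 inside the one molecule. As drawn on the left, N1 carries the ethyl group and is double-bonded to C3. C3 also carries the methyl group, and O7 links C3 to C4. On the right, N1 is bonded to the ethyl group, to C3 and to C4, and C3 and C4 each carry a carbonyl oxygen. N1-C4 forms, O7-C4 breaks, C3-N1 drops to a single bond and C3-O7 rises to a double bond.

The forecaster pictured a cyclic arrangement of N1, C3, O7 and C4, with C4 becoming roughly tetrahedral. The nitrogen lone pair should add into the benzoyl carbonyl, while the oxygen would depart. The forecaster argued that such a cyclic passage would be costly and that the electrons would have to reorganise in a concerted way. It reasoned that the phenyl ring would make C4 somewhat more electrophilic, and it thought that the same ring would also stabilise the reactant carbonyl. The methyl group on C3 should slightly raise the nucleophilicity of the nitrogen. The forecaster assumed that nothing in the setting would help the transfer along. The forecaster expected these costs to stay in the barrier even though the step should be strongly downhill. For the transition state, N1-C4 and O7-C4 should be stretched and of comparable length. The forecaster judged that the strong driving force would pull the structure toward a central geometry and away from a late one.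

As drawn, from left to right, this step is a Mumm rearrangement.

For the energies of this answer, unless something else is named, an energy here is a free energy (harmonic, 1 M) at ωB97X-D/def2-SVP on geometries from B3LYP-D3(BJ)/def2-SVP in the gas phase and a barrier is counted from the minimum at the reactant end of the path. The calculation gives a barrier that comes to 18.4 kcal/mol in free energy (harmonic, 1 M) above the minimum at the reactant end of the path at ωB97X-D/def2-SVP//B3LYP-D3(BJ)/def2-SVP in the gas phase. Against that value, the blind forecast of 32.0 kcal/mol for the barrier in free energy (harmonic, 1 M) above the minimum at the reactant end of the path at ωB97X-D/def2-SVP//B3LYP-D3(BJ)/def2-SVP in the gas phase lies 13.6 kcal/mol over the calculated value. The reaction itself carries a -15.0 kcal/mol reaction energy in free energy (harmonic, 1 M) between the minima at the two ends of the path at ωB97X-D/def2-SVP//B3LYP-D3(BJ)/def2-SVP in the gas phase.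

Now the geometry of the saddle point. The optimised structure has N1-C4 measuring 1.86 Å at the transition state, against N1-C4 measuring 1.42 Å at the product end of the path. On this distance, the blind forecast of 1.95 Å for N1-C4 at the transition state is 0.09 Å longer than the calculated value and counts as a hit. The leaving bond goes from O7-C4 measuring 1.40 Å at the reactant end of the path to O7-C4 measuring 1.75 Å at the transition state. For the bond to the oxygen, the forecast of 1.85 Å for O7-C4 is 0.10 Å longer than the calculated value and counts as a hit.

Next come the electrons. By way of definition, by bond order is meant the Wiberg bond order in the IAO basis, by charge the IAO charge, at B3LYP-D3(BJ)/def2-SVP. The nitrogen appears as N1 with a charge of -0.33 e at the reactant end of the path and N1 with a charge of -0.26 e at the transition state. The oxygen appears as O7 with a charge of -0.35 e at the reactant end of the path and O7 with a charge of -0.44 e at the transition state. The benzoyl carbon appears as C4 with a charge of 0.53 e at the reactant end of the path and C4 with a charge of 0.49 e at the transition state.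

The saddle point has an N1-C4 bond order of 0.45 and an O7-C4 bond order of 0.49. Around C3 the calculation finds a C3-O7 bond order of 1.27 and a C3-N1 bond order of 1.56. N1-C4 has made 42% of its change in bond order, and O7-C4 has made 47% of its change in bond order. The two forming and breaking bonds have made 45% of their change in bond order on average. The blind forecast that the transition state would be central holds: this is a central transition state.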